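Student: If I quote a barrier for this rearrangement, how much does the number depend on the level at which it is evaluated?

Tutor: Let us look at the step before any number. The reactant is `[H]/N=[C:5](/N)[C:2](=O)/[C:9](N)=[N:8]/C`. Its centre is the carbonyl carbon C2, which is bonded to two amidine-type carbons. On one side is C5, which carries an amino group and an imine nitrogen bearing hydrogen. On the other side is C9, which carries an amino group and is doubly bonded to N8, and N8 holds a methyl group. The product is `[H]/N=[C:5](/N)[N:8](C)[C:9](N)=[C:2]=O`. Reading one structure against the other, the whole amidine group at C5 moves from carbon to nitrogen. C2-C5 breaks. C5-N8 forms. C9-N8 drops to a single bond, and C2-C9 rises to a double bond, so the carbonyl carbon ends up as the middle atom of a ketene unit. At the saddle point the reacting atoms C2, C5, N8 and C9 form a ring of four atoms.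

The saddle point and the minima on both sides of it were optimised at B3LYP-D3(BJ)/def2-SVP, and every other level is a single point on those geometries. Two questions are open. How far does the barrier move when the level is changed? And how high is it at each level?

A convention is needed before any energy: barriers are counted from the minimum at the reactant end of the path; unless something else is named they are given in electronic energy, in the gas phase, at B3LYP-D3(BJ)/def2-SVP.

Take the shifts to begin with, starting with the level that keeps the basis set. The calculation gives that in electronic energy in the gas phase, the change from B3LYP-D3(BJ)/def2-SVP to B3LYP/def2-SVP//B3LYP-D3(BJ)/def2-SVP moves the barrier, counted from the minimum at the reactant end of the path, by 0.6 kcal/mol, which counts as about the same. For the other level, the calculation gives that in electronic energy in the gas phase, the change from B3LYP-D3(BJ)/def2-SVP to M06-2X/def2-TZVP//B3LYP-D3(BJ)/def2-SVP moves the barrier, counted from the minimum at the reactant end of the path, by 0.1 kcal/mol, which counts as about the same.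

Now the heights themselves, in the same order of levels: according to the calculation, the barrier in electronic energy above the minimum at the reactant end of the path in the gas phase, always with the saddle point and the minima on both sides as optimised at B3LYP-D3(BJ)/def2-SVP, comes to 62.9 kcal/mol at B3LYP-D3(BJ)/def2-SVP, 63.5 kcal/mol at B3LYP/def2-SVP and 63.0 kcal/mol at M06-2X/def2-TZVP.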